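I begin with what the forecaster had. The forecaster saw the structures, the bonds that change, the level and the medium. It saw no number from the calculation. I put the same drawing in front of me: `C1CCC(c2n([c:9](c(c(n2)=O)S(c2ccc(cc2)C2CC2)(=O)=O)[O-:3])-c2c(OC)cccc2OC)C1.C([CH2:1][Br:5])=C>>c1c(ccc(c1)C1CC1)S(=O)(c1c(=O)nc(C2CCCC2)n(-c2c(OC)cccc2OC)[c:9]1[O:3][CH2:1]C=C)=O.[Br-:5]`

The step is a displacement of halide from an alkyl halide by an aryloxide.

I read the drawing first. The substrate is an anion, with its negative charge drawn on O3. Its central ring has six members, two of them nitrogen. C9 of that ring bears O3. The ring carbon next to C9 bears the sulfonyl group. The ring nitrogen next to C9 bears an aryl group with two methoxy groups. In the allyl bromide, C1 bears Br5. O3-C1 forms. C1-Br5 breaks.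

Now the forecaster's reasoning. The forecaster reasoned that O3 was a very weak nucleophile for an oxygen anion. It reasoned that the charge was spread over the ring carbonyl, the ring nitrogen and the sulfonyl group, but it was mistaken about the nitrogen, since resonance carries this charge onto neither ring nitrogen. The forecaster thought that this spread would raise the barrier. The forecaster argued that the allyl pi system and the good leaving group should work against that. It expected a barrier above that of an oxygen anion with a localized charge. The forecaster reasoned that a poor nucleophile and a good leaving group should leave both bonds stretched at the saddle point. It expected C1-Br5 to be clearly stretched beyond its length in the reactant. It expected O3-C1 to be long beside a normal ether bond.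

I commit to those expectations and turn to the calculation.

The coordinates and energies were produced by a neural network potential named OrbMol v2.

Barriers start from the complex of the two partners, in gas-phase electronic energy, unless said otherwise.

How high is the climb? The calculation puts it at a barrier of 19.1 kcal/mol. The blind guess of 19.0 kcal/mol for the barrier was 0.1 kcal/mol too low. The path was traced from one starting conformer.

I take the forming bond next. The product has an O3-C1 separation of 1.47 Å at the product end. The transition state has O3-C1 of length 1.92 Å at the saddle point. The forecast of 2.00 Å for O3-C1 turned out 0.08 Å too long.

Before the other length, I want the bonding at the saddle point. Bond orders (Wiberg) and charges stem from GFN2-xTB. The transition state holds an O3-C1 bond order of 0.39 in the transition state, a C1-Br5 bond order of 0.34 and a C9-O3 bond order of 1.34.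

Which way has the charge gone? The substrate has given up charge at the transition state, and the allyl bromide has taken up charge at the saddle point.

One bond remains, the breaking one. The reactant has C1-Br5 at 1.97 Å at the path's reactant end. The transition state has C1-Br5 at 2.67 Å at the transition state. The guess of 2.36 Å for C1-Br5 ended up 0.31 Å too short. The potential was trained to match ωB97M-V in def2-TZVPD.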